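I begin with the drawing: `Cc1ccc([N:8]=[N+:9]=[N-:5])cc1.O=[N+]([O-])[CH:1]=[CH2:3]>>Cc1ccc([N:8]2[N:9]=[N:5][CH2:3][C@H:1]2[N+](=O)[O-])cc1`. N8 carries an aromatic ring, and that ring has a methyl group at the para position. N9 sits in the middle of the azide with the formal positive charge. N5 is the terminal nitrogen, with the formal negative charge. On the other partner, C1 carries the nitro group and one hydrogen. C3 is the bare methylene end of the alkene. I count two bonds that form: N8-C1 and N5-C3. C1-C3 drops to a single bond. N8-N9 drops to a single bond as well. The product ring has five atoms: N8, N9, N5, C3 and C1.

The step drawn here, read from left to right, is a 1,3-dipolar cycloaddition of an azide to an alkene.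

Before any number, I write down what a forecaster made of these structures. The forecaster reasoned that the azide must bend and give up its linear delocalization, and that the incipient bonds would repay only part of that cost. It reasoned that the nitro group should ease the climb compared with an unactivated alkene. The forecaster expected a barrier to remain with no catalyst present. The forecaster reasoned that two pi bonds become two sigma bonds, so the step should run downhill. It expected a smaller release than for a ring of carbon alone, because the nitrogen-nitrogen bonds in the ring should be weak.

Now I need the height of the climb. Energies are given in electronic energy at ωB97M-V/def2-TZVP//B3LYP-D3(BJ)/def2-SVP in the gas phase and a barrier is counted from the separated molecules, unless something else is named. The calculation gives a 16.0 kcal/mol barrier above the separated molecules, in electronic energy at ωB97M-V/def2-TZVP//B3LYP-D3(BJ)/def2-SVP in the gas phase. The blind forecast of 15.0 kcal/mol for the barrier in electronic energy above the separated molecules at ωB97M-V/def2-TZVP//B3LYP-D3(BJ)/def2-SVP in the gas phase came out 1.0 kcal/mol too low, which counts as a hit.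

That is one saddle point, and I now quote it in one kind of energy after another. My next entry is a 17.1 kcal/mol barrier above the separated molecules, in electronic energy with zero-point energy at ωB97M-V/def2-TZVP//B3LYP-D3(BJ)/def2-SVP in the gas phase. After it comes a 16.5 kcal/mol barrier above the separated molecules, in enthalpy at ωB97M-V/def2-TZVP//B3LYP-D3(BJ)/def2-SVP in the gas phase. I step across to a 29.7 kcal/mol barrier above the separated molecules, in free energy (harmonic, 1 atm) at ωB97M-V/def2-TZVP//B3LYP-D3(BJ)/def2-SVP in the gas phase. The low modes get their other treatment in a 30.8 kcal/mol barrier above the separated molecules, in free energy (low modes after Grimme, 1 atm) at ωB97M-V/def2-TZVP//B3LYP-D3(BJ)/def2-SVP in the gas phase.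

One choice remains for me to make. A standard state names the fixed pressure or concentration of each species at which its free energy is counted. Changing it brings me to a 27.8 kcal/mol barrier above the separated molecules, in free energy (harmonic, 1 M) at ωB97M-V/def2-TZVP//B3LYP-D3(BJ)/def2-SVP in the gas phase. My final entry for the barrier is a 28.9 kcal/mol barrier above the separated molecules, in free energy (low modes after Grimme, 1 M) at ωB97M-V/def2-TZVP//B3LYP-D3(BJ)/def2-SVP in the gas phase.

Now I go to where the step leads. The geometry level gives a -21.8 kcal/mol reaction energy between the minima at the two ends of the path, in electronic energy at B3LYP-D3(BJ)/def2-SVP in the gas phase. The path ends with a -27.0 kcal/mol reaction energy between the minima at the two ends of the path, in electronic energy at ωB97M-V/def2-TZVP//B3LYP-D3(BJ)/def2-SVP in the gas phase. The two sides show a -32.0 kcal/mol reaction energy between the separate, relaxed molecules of the two sides, in electronic energy at ωB97M-V/def2-TZVP//B3LYP-D3(BJ)/def2-SVP in the gas phase. The blind forecast of -27.0 kcal/mol for the reaction energy in electronic energy between the separate, relaxed molecules of the two sides at ωB97M-V/def2-TZVP//B3LYP-D3(BJ)/def2-SVP in the gas phase came out 5.0 kcal/mol too high.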